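Two bonds are at stake in `C=[CH:1][NH:8][C:6](N)=[O:2]>>[H]/[N:8]=[C:6](\N)[O:2][CH:1]=C`: C1-O2 forms and C1-N8 breaks. The vinyl carbon C1 leaves nitrogen N8 and ends up on oxygen O2, and both of those atoms hang on the same carbon, C6. In the same step C6-N8 rises to a double bond and C6-O2 drops to a single bond. The urea carbonyl is gone, and a carbon-nitrogen double bond stands in its place. At the saddle point the reacting atoms C1, O2, C6 and N8 form a ring of four atoms.

What I want from the calculation is a height for that saddle point, and a feel for how much the height depends on the level used. The saddle point and the minima on both sides were optimised at B3LYP-D3(BJ)/def2-SVP in the gas phase; every other level here is a single point on those geometries. How high is the barrier at the geometry's own level? What do the other two levels give? How far apart do the numbers lie?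

To keep the bookkeeping straight, energies are given in electronic energy at B3LYP-D3(BJ)/def2-SVP in the gas phase, unless something else is named, and a barrier is counted from the minimum at the reactant end of the path. Start with the level that made the structures. The calculation gives a barrier in electronic energy above the minimum at the reactant end of the path at B3LYP-D3(BJ)/def2-SVP in the gas phase that comes to 69.2 kcal/mol. Next comes the same basis set with the dispersion term left out. On the same geometries that yields a barrier in electronic energy above the minimum at the reactant end of the path at B3LYP/def2-SVP//B3LYP-D3(BJ)/def2-SVP in the gas phase that comes to 68.6 kcal/mol. The last stop changes functional and basis set at once. On those geometries the answer is a barrier in electronic energy above the minimum at the reactant end of the path at M06-2X/def2-TZVP//B3LYP-D3(BJ)/def2-SVP in the gas phase that comes to 68.7 kcal/mol.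

The product end of the path deserves the same three looks. Taking the levels in the same order, the step carries a reaction energy in electronic energy between the minima at the two ends of the path at B3LYP-D3(BJ)/def2-SVP in the gas phase that comes to 22.4 kcal/mol. Next in line stands a reaction energy in electronic energy between the minima at the two ends of the path at B3LYP/def2-SVP//B3LYP-D3(BJ)/def2-SVP in the gas phase that comes to 21.8 kcal/mol. Last on the same geometries comes a reaction energy in electronic energy between the minima at the two ends of the path at M06-2X/def2-TZVP//B3LYP-D3(BJ)/def2-SVP in the gas phase that comes to 19.3 kcal/mol.

Now the gaps in the barrier, taken against the level that made the structures. The dispersion term comes up for inspection here. At B3LYP-D3(BJ)/def2-SVP, in electronic energy, the D3(BJ) dispersion term moves the barrier, counted from the minimum at the reactant end of the path, by 0.6 kcal/mol, which counts as about the same. The remaining comparison runs across functional and basis set. Set against B3LYP-D3(BJ)/def2-SVP, M06-2X/def2-TZVP//B3LYP-D3(BJ)/def2-SVP moves the barrier, counted from the minimum at the reactant end of the path, by 0.6 kcal/mol, which counts as about the same, both in electronic energy in the gas phase.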